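Let us start with what the forecaster had in front of it: the structures, the bonds that change, the level, the medium and the question, and nothing from the calculation, neither an energy nor a distance nor a charge. We put the same drawing on the board: `N#CC[C:6]#[C:3][CH2:8][O:4][S:7]c1ccccc1>>N#CC[C:6](=[C:3]=[CH2:8])[S@:7](c1ccccc1)=[O:4]`. The step drawn here, read from left to right, is a [2,3]-sigmatropic rearrangement of a propargylic sulfenate to an allenyl sulfoxide.

Let us walk along the left side of the drawing. A phenyl ring is bonded to S7, S7 to O4, O4 to the methylene carbon C8, and C8 to C3, one end of the triple bond between C3 and C6. The other end, C6, carries the cyanomethyl group, and the cyano group is drawn alike on both sides. On the right side, S7 is bonded to C6, keeps its phenyl ring and is drawn with a double bond to O4, while C6, C3 and C8 make up an allene with a methylene end at C8. So C6-S7 forms and C8-O4 breaks. C3-C8 rises to a double bond, and so does O4-S7, while C6-C3 drops to a double bond. The reacting atoms C6, C3, C8, O4 and S7 form a ring of five atoms at the transition state.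

From these structures one would expect a strong driving force. The forecaster reasoned that a weak sulfur-oxygen single bond would be traded for the much stronger sulfur-oxygen bond of the sulfoxide. It judged that the step should be strongly exothermic, and that its transition state should lie toward the reactant side. The forecaster expected an early transition state. It expected C8-O4 to be only moderately stretched there, and it expected C6-S7 to be still long. The forecaster argued that the pi system of the alkyne would be readily available for the new bond, and it reasoned that the step should proceed readily. The forecaster guessed one figure for the barrier and one for each of these two distances.

Now we turn to the calculation, and the energies come first. Energies are given in electronic energy at M06-2X/def2-TZVP//B3LYP-D3(BJ)/def2-SVP in the gas phase and a barrier is counted from the minimum at the reactant end of the path, unless something else is named. How many stages does the path have? The path has a single stage. Next comes the height of the climb. One set of structures, the saddle point and the minima on both sides as optimised at B3LYP-D3(BJ)/def2-SVP, gives a barrier in electronic energy above the minimum at the reactant end of the path in the gas phase of 20.5 kcal/mol at B3LYP-D3(BJ)/def2-SVP, 18.7 kcal/mol at B3LYP-D3(BJ)/6-31G(d), 16.4 kcal/mol at PBE0-D3(BJ)/def2-TZVP, 21.6 kcal/mol at ωB97X-D/def2-TZVP and 24.1 kcal/mol at M06-2X/def2-TZVP. The blind forecast of 18.0 kcal/mol for the barrier in electronic energy above the minimum at the reactant end of the path at M06-2X/def2-TZVP//B3LYP-D3(BJ)/def2-SVP in the gas phase proved 6.1 kcal/mol too low.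

What separates the two ends of the path? The calculation has a reaction energy of 0.6 kcal/mol at M06-2X/def2-TZVP//B3LYP-D3(BJ)/def2-SVP in the gas phase, in electronic energy, between the minima at the two ends of the path. At this level and between these minima, the step is less favourable than the strongly exothermic one that the forecaster expected. And what does a surrounding continuum do to the barrier? At B3LYP-D3(BJ)/def2-SVP, in electronic energy, the SMD (solvation model based on density) continuum model of acetonitrile in place of the gas phase moves the barrier, counted from the reactant at its lowest located minimum, by 0.2 kcal/mol: the two values count as about the same. At B3LYP-D3(BJ)/def2-SVP, in electronic energy, the SMD (solvation model based on density) continuum model of toluene in place of the gas phase moves the barrier, counted from the reactant at its lowest located minimum, by 0.6 kcal/mol: the two values count as about the same.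

We leave the energies and go to the geometry, beginning with the carbon-oxygen bond. The sulfenate has C8-O4 measuring 1.43 Å at the reactant end of the path, and the saddle point shows C8-O4 measuring 1.95 Å at the transition state. The forecast of 1.95 Å for C8-O4 proved exactly right, which counts as a hit.

Now the sulfur end of the ring. The new bond has its end point in C6-S7 measuring 1.86 Å at the product end of the path, and the saddle point has C6-S7 measuring 2.33 Å at the transition state. The forecast of 2.45 Å for C6-S7 proved 0.12 Å too long, which counts as a hit.

What do the electrons do along the way? The bond orders are of Wiberg's kind, in the IAO basis and the charges are IAO charges, at B3LYP-D3(BJ)/def2-SVP. On oxygen the calculation has -0.50 e on O4 at the reactant end of the path and -0.66 e on O4 at the transition state. Sulfur goes with 0.37 e on S7 at the reactant end of the path and 0.72 e on S7 at the transition state. The methylene carbon carries -0.05 e on C8 at the reactant end of the path and -0.15 e on C8 at the transition state.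

Let us go around the ring at the saddle point bond by bond. The two drawn changes stand at C6-S7 with a bond order of 0.37 and C8-O4 with a bond order of 0.43. The rest of the ring has C3-C8 with a bond order of 1.45, O4-S7 with a bond order of 1.15 and C6-C3 with a bond order of 2.31.

How far along is the saddle point, then? C6-S7 has covered 47% of the way to its product bond order, and C8-O4 has covered 55% of the way to its product bond order. The two forming and breaking bonds have made 51% of their change in bond order on average. The blind forecast that the transition state would be early does not hold: the transition state is central. On the same geometries the more reliable ωB97M-V/def2-TZVP gives this step a reaction energy of -2.4 kcal/mol. Whether the step is uphill or downhill therefore depends on the level. ωB97M-V/def2-TZVP also gives this step a barrier of 22.1 kcal/mol, though it may overshoot there. By experiment this kind of rearrangement runs downhill, even where a calculation makes it uphill: in solution, propargylic sulfenates as a rule turn wholly into the allenyl sulfoxides.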